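`C[C:5](C)=[C:9](C)C[C:7](=O)[OH:3]`

Two methyl groups sit on C5, a methyl group and a methylene group sit on C9, and that methylene group carries the carboxylic acid, with C7 as the acid carbon and O3 as its hydroxyl oxygen: `C[C:5](C)=[C:9](C)C[C:7](=O)[OH:3]>>C[C:5](C)([OH:3])[C:9]1(C)C[C:7]1=O`. This step is classed by the bonds that change in it: a carbon-carbon bond forms, a carbon-oxygen bond forms, a carbon-oxygen bond breaks and a carbon-carbon double bond becomes a single bond; the other members are steps that start from one molecule, taken from a public data set and computed anew, that share this pattern. Membership goes by the changing bonds and by which of them share an atom, not by what else the molecule bears; the largest member has 10 non-hydrogen atoms. The reactant, `C[C:5](C)=[C:9](C)C[C:7](=O)[OH:3]`, is a single open-chain molecule: a carboxylic acid with a carbon-carbon double bond, C9-C5, one methylene group away from the acid carbon. Neither alkene carbon bears a hydrogen. C7 bears a carbonyl oxygen besides O3, and O3 carries the acid's hydrogen. In this step C7-O3 breaks, C5-O3 forms and takes the hydroxyl oxygen over to the alkene carbon with the two methyl groups, and C7-C9 forms and joins the acid carbon to the other alkene carbon. C9-C5 drops to a single bond. C5, C9, C7 and O3 are the reacting atoms, and at the saddle point they form a ring of four atoms. The product, `C[C:5](C)([OH:3])[C:9]1(C)C[C:7]1=O`, is a cyclopropanone: the new three-membered ring holds C7, C9 and the methylene carbon, with C7 as its ketone carbon. C5 is now a tertiary alcohol carbon, and C9 is a ring carbon bearing a methyl group and C5. Counted from the minimum at the reactant end of the path: electronic energies, gas phase, geometries from B3LYP-D3(BJ)/def2-SVP throughout. This step's barrier reads 82.0 kcal/mol at B3LYP/def2-SVP and 81.2 kcal/mol at B3LYP-D3(BJ)/def2-SVP, a move by -0.8 kcal/mol. The class's own record, 125 steps computed alike: a median move of -0.6 kcal/mol, eight of ten from -1.5 kcal/mol to +0.1 kcal/mol: this step lies inside that span. A median move of -0.6 kcal/mol is less than the scatter around it: the allowance counts for more than the median; the barrier at B3LYP-D3(BJ)/def2-SVP of a next step computed alike is estimated by its barrier at B3LYP/def2-SVP with the class's median added, give or take 0.9 kcal/mol: the sum lay that near in eight of ten or more of the steps counted. With nothing added this step's barriers at B3LYP/def2-SVP and at B3LYP-D3(BJ)/def2-SVP lie 0.8 kcal/mol apart; adding the median gives 81.4 kcal/mol and leaves 0.2 kcal/mol: within the allowance. This step belongs to the 125 steps counted.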